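I look at the drawing first: `C1C[N+:2]([O-:8])=[CH:4]C1.COC(=O)C[C:3]#[C:5]C>>COC(=O)C[C:3]1=[C:5](C)[C@@H:4]2CCC[N:2]2[O:8]1`. On the left, N2 carries O8 and a double bond to C4, inside a five-membered ring. C4 bears one hydrogen and a ring methylene. On the alkyne, C5 carries a methyl group. C3 carries a methylene that leads on to the ester group. I commit to the bonds: C4-C5 forms, and O8-C3 forms. C4-N2 drops to a single bond, and C5-C3 drops to a double bond. The reacting atoms form a ring of five atoms at the transition state.

The step drawn here, read from left to right, is a 1,3-dipolar cycloaddition of a nitrone to an alkyne.

Now the forecast from the structures alone. The forecaster reasoned that neither alkyne substituent conjugated with the triple bond. It expected a large frontier-orbital gap. The forecaster argued that bending the linear alkyne carbons should cost energy. The forecaster thought that the fixed geometry of the cyclic nitrone should help slightly. For the overall energy, the forecaster reasoned that two pi bonds would be traded for two new sigma bonds. The dipole should lose its zwitterionic character. The forecaster expected the new ring to cost some energy, but it still judged the step clearly downhill.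

How high is the climb? The level is ωB97M-V/def2-TZVP//B3LYP-D3(BJ)/def2-SVP in the gas phase, the energies are given in electronic energy and a barrier is counted from the separated molecules, unless something else is named. I take the calculation's figure: a 12.0 kcal/mol barrier above the separated molecules, in electronic energy at ωB97M-V/def2-TZVP//B3LYP-D3(BJ)/def2-SVP in the gas phase. The blind forecast of 18.0 kcal/mol for the barrier in electronic energy above the separated molecules at ωB97M-V/def2-TZVP//B3LYP-D3(BJ)/def2-SVP in the gas phase proved 6.0 kcal/mol too high.

Where does the count start? The two partners also form a complex, and from that minimum the climb comes out as a 23.2 kcal/mol barrier above the complex of the two partners, in electronic energy at ωB97M-V/def2-TZVP//B3LYP-D3(BJ)/def2-SVP in the gas phase. Counted from the complex of the two partners the barrier in electronic energy at B3LYP-D3(BJ)/def2-SVP in the gas phase is 14.1 kcal/mol higher than counted from the separated molecules. The depth of the complex is no sharp number here: in a double-zeta basis close partners borrow each other's basis functions, and that lowers both the complex and the transition state by a few kcal/mol against the separated molecules.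

Next question: what does the choice of level do? Keeping the structures of the saddle point and of the minima on both sides as B3LYP-D3(BJ)/def2-SVP gave them, the barrier in electronic energy above the separated molecules in the gas phase is 6.6 kcal/mol at B3LYP-D3(BJ)/def2-SVP, 15.9 kcal/mol at B3LYP/6-31G(d), 14.0 kcal/mol at M06-2X/def2-TZVP, 11.0 kcal/mol at PBE0-D3(BJ)/def2-TZVP and 12.0 kcal/mol at ωB97M-V/def2-TZVP. I go through the shifts one at a time. Against the geometry's own level, from B3LYP-D3(BJ)/def2-SVP to B3LYP/6-31G(d)//B3LYP-D3(BJ)/def2-SVP the barrier, counted from the separated molecules, rises by 9.3 kcal/mol; both barriers are in electronic energy in the gas phase. Next, from B3LYP-D3(BJ)/def2-SVP to M06-2X/def2-TZVP//B3LYP-D3(BJ)/def2-SVP the barrier, counted from the separated molecules, rises by 7.4 kcal/mol; both barriers are in electronic energy in the gas phase. The last one: from B3LYP-D3(BJ)/def2-SVP to PBE0-D3(BJ)/def2-TZVP//B3LYP-D3(BJ)/def2-SVP the barrier, counted from the separated molecules, rises by 4.4 kcal/mol; both barriers are in electronic energy in the gas phase.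

Where does the step lead? The path ends with a -40.1 kcal/mol reaction energy between the minima at the two ends of the path, in electronic energy at ωB97M-V/def2-TZVP//B3LYP-D3(BJ)/def2-SVP in the gas phase. I also have a -36.2 kcal/mol reaction energy between the minima at the two ends of the path, in electronic energy at B3LYP-D3(BJ)/def2-SVP in the gas phase. Then comes a -51.2 kcal/mol reaction energy between the separate, relaxed molecules of the two sides, in electronic energy at ωB97M-V/def2-TZVP//B3LYP-D3(BJ)/def2-SVP in the gas phase. The blind forecast of -35.0 kcal/mol for the reaction energy in electronic energy between the separate, relaxed molecules of the two sides at ωB97M-V/def2-TZVP//B3LYP-D3(BJ)/def2-SVP in the gas phase proved 16.2 kcal/mol too high.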